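Here is the step as drawn: `C[C:7](C)=[C:3]=O.c1coc([C:4]#[CH:6])c1>>C[C:7]1(C)[C:3](=O)[C:4](c2ccco2)=[CH:6]1`. On the left, C7 carries two methyl groups and is double-bonded to C3, and C3 in turn carries the oxygen. On the other partner, C4 carries the furan ring and C6, the other end of the triple bond, carries one hydrogen. Neither C7 nor C4 has a hydrogen on it.

Now read across to the right-hand side. C7-C6 and C3-C4 are the new bonds. C7-C3 drops to a single bond, and C4-C6 is drawn triple on the left and double on the right. The drawn product holds a four-membered ring made of C7, C3, C4 and C6, with the two methyl groups still on C7, the furan ring still on C4 and the oxygen still on C3. The step drawn here, read from left to right, is a [2+2] cycloaddition of a ketene with an alkyne to a cyclobutenone.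

The saddle point and the minima on both sides were optimised at B3LYP-D3(BJ)/def2-SVP, and every other level here is a single point on those structures. A barrier in a paper is always a barrier at some level. So what does it take to reach this one saddle point? And how far apart do the numbers lie when the level changes and the structures stay as they are?

What follows is electronic energy at B3LYP-D3(BJ)/def2-SVP in the gas phase wherever nothing else is named, with each barrier counted from the separated molecules. Take the change of basis set alone: going from B3LYP-D3(BJ)/def2-SVP to B3LYP-D3(BJ)/def2-TZVP//B3LYP-D3(BJ)/def2-SVP, in electronic energy in the gas phase, raises the barrier, counted from the separated molecules, by 2.6 kcal/mol. A change of method on the same basis set comes next: going from B3LYP-D3(BJ)/def2-SVP to PBE0-D3(BJ)/def2-SVP//B3LYP-D3(BJ)/def2-SVP, in electronic energy in the gas phase, lowers the barrier, counted from the separated molecules, by 2.6 kcal/mol. Last comes a level that differs in method and basis set alike: going from B3LYP-D3(BJ)/def2-SVP to ωB97X-D/def2-TZVP//B3LYP-D3(BJ)/def2-SVP, in electronic energy in the gas phase, raises the barrier, counted from the separated molecules, by 6.2 kcal/mol.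

With those shifts in hand, what are the barriers themselves? Keeping the structures of the saddle point and of the minima on both sides as B3LYP-D3(BJ)/def2-SVP gave them, the barrier in electronic energy above the separated molecules in the gas phase is 23.0 kcal/mol at B3LYP-D3(BJ)/def2-SVP, 25.6 kcal/mol at B3LYP-D3(BJ)/def2-TZVP, 20.4 kcal/mol at PBE0-D3(BJ)/def2-SVP and 29.2 kcal/mol at ωB97X-D/def2-TZVP.

The other end of the path is the ring product, and the same question stands there: how much energy does the step give back, level by level? The calculation arrives at a reaction energy of -48.7 kcal/mol in electronic energy between the separate, relaxed molecules of the two sides at B3LYP-D3(BJ)/def2-SVP in the gas phase. The change of basis set gives a reaction energy of -41.4 kcal/mol in electronic energy between the separate, relaxed molecules of the two sides at B3LYP-D3(BJ)/def2-TZVP//B3LYP-D3(BJ)/def2-SVP in the gas phase. The change of method gives a reaction energy of -57.9 kcal/mol in electronic energy between the separate, relaxed molecules of the two sides at PBE0-D3(BJ)/def2-SVP//B3LYP-D3(BJ)/def2-SVP in the gas phase. The last level gives a reaction energy of -47.4 kcal/mol in electronic energy between the separate, relaxed molecules of the two sides at ωB97X-D/def2-TZVP//B3LYP-D3(BJ)/def2-SVP in the gas phase.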